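I start with what is drawn. `C[C:6]1=[C:3](C(F)(F)F)[C:9](=[O:8])[C:2](=[O:4])[N:10]1C` and `C[C:6]1=[C:3](Cl)[C:9](=O)[C:2](=[O:4])[N:10]1C` are both five-membered rings of N10, C2, C9, C3 and C6. C2 and C9 each carry a carbonyl oxygen. N10 and C6 each carry a methyl group. C3 is the position that varies: a trifluoromethyl group in one member, a chlorine atom in the other.

Now the step. N10-C2 breaks. C2-C9 breaks. C2 leaves with O4 as carbon monoxide. C2-O4 rises to a triple bond. C9-C3 rises to a double bond. C3-C6 drops to a single bond. N10-C6 rises to a double bond. An open chain with a ketene end stays behind, `C/[N:10]=[C:6](\C)[C:3](=[C:9]=[O:8])C(F)(F)F` or `C/[N:10]=[C:6](\C)[C:3](Cl)=[C:9]=O`. The varied group therefore sits next to C9, an atom that gives up a bond to C2.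

What should that group do? The forecaster reasoned that electron density would gather on C3 as the ketene forms. It thought the lone pairs of chlorine would push against that density. It thought chlorine would stay comfortable in the closed ring. The forecaster expected the trifluoromethyl group to accommodate the charge on C3. It reasoned that this group would also leave the ring less content to stay closed. The forecaster expected the trifluoromethyl member to have the lower barrier. It expected a real gap between the two barriers, with the group acting mainly through C3.

Energies are given in electronic energy at ωB97M-V/def2-TZVP//B3LYP-D3(BJ)/def2-SVP in the gas phase, unless something else is named, and a barrier is counted from the reactant at its lowest located minimum. On the direction, the blind forecast that the trifluoromethyl member would have the lower barrier holds: the barrier in electronic energy above the reactant at its lowest located minimum at ωB97M-V/def2-TZVP//B3LYP-D3(BJ)/def2-SVP in the gas phase for the trifluoromethyl member, 45.3 kcal/mol, is lower than that for the chloro member, 48.5 kcal/mol. On the size, the blind forecast of 2.5 kcal/mol for the gap by which the trifluoromethyl member would lie below the other, both barriers taken in electronic energy above the reactant at its lowest located minimum at ωB97M-V/def2-TZVP//B3LYP-D3(BJ)/def2-SVP in the gas phase, came out 0.7 kcal/mol too small, which counts as a hit. I write that as one difference: the barrier in electronic energy above the reactant at its lowest located minimum at ωB97M-V/def2-TZVP//B3LYP-D3(BJ)/def2-SVP in the gas phase of the chloro member lies 3.2 kcal/mol above that of the trifluoromethyl member.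

Next I go to the transition states. The group stands on C3, and C3 is bonded to C9. I take C2-C9 now. In the optimised structures, C2-C9 at the transition state of the trifluoromethyl member, 2.36 Å, is shorter than that bond at the transition state of the chloro member, 2.40 Å. Then the other breaking bond. The calculation has N10-C2 at the transition state of the chloro member, 2.16 Å, is longer than that bond at the transition state of the trifluoromethyl member, 2.12 Å.

Lengths alone leave progress open, so I turn to bond orders. Here, by bond order is meant the Wiberg bond order in the IAO basis, at B3LYP-D3(BJ)/def2-SVP. I note the two members are about the same in the share of its change in bond order that N10-C2 has made and the share of its change in bond order that C2-C9 has made, all at the transition state. For the position on the path, the transition state is late in both members.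

Now the far side of the step, with the ketene and carbon monoxide apart. I read the reaction energy in electronic energy between the separate, relaxed molecules of the two sides at ωB97M-V/def2-TZVP//B3LYP-D3(BJ)/def2-SVP in the gas phase for the chloro member, 37.7 kcal/mol, is higher than that for the trifluoromethyl member, 32.6 kcal/mol.

One check remains, the energies at the level of the geometries. I finish on the barrier in electronic energy above the reactant at its lowest located minimum at B3LYP-D3(BJ)/def2-SVP in the gas phase for the chloro member, 51.1 kcal/mol, is higher than that for the trifluoromethyl member, 48.4 kcal/mol.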